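`CC(C)[C:5](/[CH:3]=[N:9]/C)=[C:1](C)[CH3:2]>>CC(C)/[C:5](=[CH:3]/[NH:9]C)[C:1](C)=[CH2:2]`

`C/[N:9]=[CH:3]/[C:5](C#N)=[C:1](C)[CH3:2]>>C[NH:9]/[CH:3]=[C:5](/C#N)[C:1](C)=[CH2:2]`

One class holds both reactions shown: taken from left to right as drawn, either one is a [1,5] sigmatropic shift of hydrogen from a methyl group, cis to the imine carbon and facing the lone pair of nitrogen, to the nitrogen of a 1-azadiene, giving a dienamine.

One group is all that separates the two structures: the isopropyl member carries an isopropyl group on C5, and the cyano member carries a cyano group on that same atom. On the left-hand side of each reaction stands the azadiene. N9, with its methyl group, is double-bonded to C3, C3 is singly bonded to C5, and C5 is double-bonded to C1, which carries two methyl groups. One of those methyl carbons is C2, and H2 is one of its hydrogens. On the right-hand side stands a dienamine, with the former H2 on N9 and a methylene end at C2. The H2-N9 bond is new, and the H2-C2 bond is gone. C2-C1 rises to a double bond and C5-C3 rises to a double bond, while C1-C5 drops to a single bond and C3-N9 drops to a single bond. The changed group sits directly on C5 on both sides of both reactions. C5 is itself an atom whose bonds change, with C1 and C3 as its neighbours. C2 and N9, the two atoms that hold H2 on one side or the other, each stand two bonds from C5.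

A difference of 1.0 kcal/mol or less is too close to call; above that, the lower reaction energy is the more negative or less positive one; neither the kind of energy nor the medium changes: each number is an electronic reaction energy in the gas phase; a reaction energy is, for both members, the difference between the reactant and the product, each at its lowest located minimum, left-hand side subtracted from right-hand side; the four numbers rest on the structures optimised at B3LYP-D3(BJ)/def2-SVP.

At B3LYP/def2-SVP, 3.2 kcal/mol is computed as the reaction energy of the isopropyl member, 0.3 kcal/mol as that of the cyano member: the cyano member is lower in reaction energy by 2.9 kcal/mol.

The isopropyl member has a reaction energy of 2.7 kcal/mol at B3LYP-D3(BJ)/def2-SVP, the cyano member one of 0.0 kcal/mol; the two differ by 2.7 kcal/mol, with the cyano member the lower.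

Run the cyano member's reaction forwards and the isopropyl member's backwards, on paper: the energy of that exchange is the cyano member's reaction energy less the isopropyl member's.

Between B3LYP/def2-SVP and B3LYP-D3(BJ)/def2-SVP the shifts in reaction energy are -0.5 kcal/mol for the isopropyl member, -0.3 kcal/mol for the cyano member: the difference goes from -2.9 kcal/mol to -2.7 kcal/mol, a change of 0.2 kcal/mol.

Within the class (163 counted pairs from 135 reactions), by size, reaction energies shift by 0.5 kcal/mol in the median and differences change by 0.3 kcal/mol; eight in ten differences change by no more than 1.1 kcal/mol; 123 pairs can be ranked at B3LYP/def2-SVP, and at B3LYP-D3(BJ)/def2-SVP the ranking is unchanged in 104, reversed in none and lost, as too close, in 19; this pair was itself counted for the class.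

For one more pair from the class, no correction is applied: the difference at B3LYP/def2-SVP is taken over at B3LYP-D3(BJ)/def2-SVP, and eight times out of ten that misses by 1.1 kcal/mol or less; of the 123 ranked pairs the ranking survives in 104; single reaction energies are shifted more, but less than twice as much: 0.5 kcal/mol against 0.3 kcal/mol in the median; agreement between the two settings is counted; the accuracy of either level is a separate matter.

This pair: a change of 0.2 kcal/mol in the difference, within the 1.1 kcal/mol that covers eight pairs in ten; and the cyano member keeps the lower reaction energy from B3LYP/def2-SVP to B3LYP-D3(BJ)/def2-SVP.

How often such an estimate holds was counted on some computed cases of the class; for further cases it may hold less often.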